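`[CH:6]#[CH:2].c1cc(O[BH:8]Oc2ccoc2)co1`

Let us start with what sits around the reacting atoms. Boron B8 carries H8 and two oxygen atoms, and each oxygen leads on to a furan ring. The other molecule is built of C6 and C2, joined by a triple bond, each with one more hydrogen. We write the step out in full: `[CH:6]#[CH:2].c1cc(O[BH:8]Oc2ccoc2)co1>>c1cc(O[B:8](Oc2ccoc2)[CH:6]=[CH2:2])co1`. The step drawn here, read from left to right, is a hydroboration of an alkyne by a free monomeric borane, boron and hydrogen adding to one side over four centres. On the board we mark three bonds: C6-B8 forms, C2-H8 forms, B8-H8 breaks.

Before any number, what would a forecaster expect from these structures? The forecaster reasoned that with nothing leaving and no intermediate needed the path would run in one stage. The forecaster argued that lone pairs on the two oxygen atoms would feed the empty p orbital on boron. That donation should make boron less electrophilic and should strengthen the bond to H8. The triple bond was expected to offer a less nucleophilic pi system than an alkene. The forecaster concluded that the barrier would stand above that of a simple borane addition. It reasoned that the step would begin as an electrophilic contact of boron with the pi bond. The forecaster expected C6-B8 to develop before B8-H8 gave way. A hydrogen only partly moved beside a carbon-boron contact already advanced should place the transition state central between the two ends.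

Now we walk along the path, starting from the reactant end. The level is B3LYP-D3(BJ)/def2-SVP in the gas phase and the energies are given in electronic energy, unless something else is named; a barrier is counted from the complex of the two partners. For the bonds, by bond order is meant the Wiberg bond order in the IAO basis. We put our eye on C6-B8 and on B8-H8, the two bonds at boron. 4% into the stretch of the path in which the bonds change, the electronic energy at B3LYP-D3(BJ)/def2-SVP in the gas phase stands at 16.6 kcal/mol above the complex of the two partners; C6-B8 is 2.34 Å long (bond order 0.15), C2-H8 is 2.44 Å long (0.00), B8-H8 is 1.20 Å long (0.93).

Where does the transition state lie? The transition state comes at 51% of the stretch of the path in which the bonds change. How high does it stand? The calculation gives a barrier of 29.2 kcal/mol in electronic energy above the complex of the two partners at ωB97M-V/def2-TZVP//B3LYP-D3(BJ)/def2-SVP in the gas phase. Beside it stands the path's own figure, a barrier of 28.2 kcal/mol in electronic energy above the complex of the two partners at B3LYP-D3(BJ)/def2-SVP in the gas phase. The blind forecast of 27.0 kcal/mol for the barrier in electronic energy above the complex of the two partners at B3LYP-D3(BJ)/def2-SVP in the gas phase came out 1.2 kcal/mol too low, which counts as a hit. On the placing of the saddle point, the blind forecast that the transition state would be central does not hold: judged by how far the bond changes have come at the transition state, 33% on average (under 40% early, over 60% late), the transition state is early; the per cent of the stretch says where it lies on the way, which is another measure.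

Do the bonds change together or one after the other? Along the path C6-B8 changes before C2-H8. Turning to the pair at boron, the blind forecast that C6-B8 would change before B8-H8 along the path has the numbers leaning in its favour: the bond orders put C6-B8 ahead, though not by enough on every measure for a firm call. The forecast that the path would run in one stage holds: along the path the bonds change in one stage.

We follow H8 on, with B8 and C2 as its two neighbours. 76% into the stretch of the path in which the bonds change, the electronic energy at B3LYP-D3(BJ)/def2-SVP in the gas phase stands at 4.2 kcal/mol above the complex of the two partners; C6-B8 is 1.56 Å long (bond order 0.87), C2-H8 is 1.17 Å long (0.72), B8-H8 is 1.57 Å long (0.20). The point at 76% of that stretch is not the path's end: its energy stands 54.1 kcal/mol above the minimum at the product end of the path. The step has a reaction energy in electronic energy between the minima at the two ends of the path at B3LYP-D3(BJ)/def2-SVP in the gas phase that comes to -49.9 kcal/mol.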